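`C1CC[C:1]([CH-:9][N+:5]#[C:10]C2CC2)=[C:6]([CH3:3])C1`

Notes to self on this hydrogen shift, so I can find my way back into it later. The reactant has a six-membered carbocycle with a double bond between the ring carbons C1 and C6. C6 carries a methyl group, and C3 is its carbon. C1 carries C9, which has one hydrogen and the formal negative charge. C9 is bonded to N5, which has the formal positive charge and a triple bond to C10, and C10 bears a cyclopropyl ring.

The step as drawn: `C1CC[C:1]([CH-:9][N+:5]#[C:10]C2CC2)=[C:6]([CH3:3])C1>>C1CC/[C:1](=[CH:9]/[N:5]=[CH:10]/C2CC2)[C:6](=[CH2:3])C1`.

As drawn, from left to right, this step is a [1,6] shift of hydrogen from a methyl group, cis to the dipole on the far carbon of the vinyl group, to the nitrile carbon of a C-vinyl nitrile ylide, giving a 2-azatriene.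

The drawing shows what has to change. H3-C3 breaks and H3-C10 forms. C3-C6 rises to a double bond, C6-C1 drops to a single bond, C1-C9 rises to a double bond, and N5-C10 drops to a double bond.

Two things are open. How high is the saddle point for carrying H3 across to C10? And how far does that number differ from level to level?

The saddle point and the minima on both sides were optimised at B3LYP-D3(BJ)/def2-SVP, and every other level here is a single point on those geometries. Unless something else is named, an energy here is an electronic energy at B3LYP-D3(BJ)/def2-SVP in the gas phase and a barrier is counted from the reactant at its lowest located minimum. On that footing the calculation finds a barrier that comes to 13.5 kcal/mol above the reactant at its lowest located minimum, in electronic energy at B3LYP-D3(BJ)/def2-SVP in the gas phase. Alongside it stands a -18.8 kcal/mol reaction energy between the reactant and the product, each at its lowest located minimum, in electronic energy at B3LYP-D3(BJ)/def2-SVP in the gas phase.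

The single points begin with a barrier that comes to 15.1 kcal/mol above the reactant at its lowest located minimum, in electronic energy at B3LYP/def2-SVP//B3LYP-D3(BJ)/def2-SVP in the gas phase. With it goes a -19.7 kcal/mol reaction energy between the reactant and the product, each at its lowest located minimum, in electronic energy at B3LYP/def2-SVP//B3LYP-D3(BJ)/def2-SVP in the gas phase. Set against B3LYP-D3(BJ)/def2-SVP, B3LYP/def2-SVP//B3LYP-D3(BJ)/def2-SVP raises the barrier, counted from the reactant at its lowest located minimum, by 1.6 kcal/mol; both barriers are in electronic energy in the gas phase.

Another basis set comes next, with a barrier that comes to 15.1 kcal/mol above the reactant at its lowest located minimum, in electronic energy at B3LYP/6-31G(d)//B3LYP-D3(BJ)/def2-SVP in the gas phase. Paired with it is a -20.8 kcal/mol reaction energy between the reactant and the product, each at its lowest located minimum, in electronic energy at B3LYP/6-31G(d)//B3LYP-D3(BJ)/def2-SVP in the gas phase. Set against B3LYP-D3(BJ)/def2-SVP, B3LYP/6-31G(d)//B3LYP-D3(BJ)/def2-SVP raises the barrier, counted from the reactant at its lowest located minimum, by 1.6 kcal/mol; both barriers are in electronic energy in the gas phase.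

A third basis set gives a barrier that comes to 14.8 kcal/mol above the reactant at its lowest located minimum, in electronic energy at B3LYP-D3(BJ)/def2-TZVP//B3LYP-D3(BJ)/def2-SVP in the gas phase. Beside that barrier comes a -20.2 kcal/mol reaction energy between the reactant and the product, each at its lowest located minimum, in electronic energy at B3LYP-D3(BJ)/def2-TZVP//B3LYP-D3(BJ)/def2-SVP in the gas phase. Set against B3LYP-D3(BJ)/def2-SVP, B3LYP-D3(BJ)/def2-TZVP//B3LYP-D3(BJ)/def2-SVP raises the barrier, counted from the reactant at its lowest located minimum, by 1.3 kcal/mol; both barriers are in electronic energy in the gas phase.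

Two levels with other functionals remain, each on a basis set already met. One of them gives a barrier that comes to 15.6 kcal/mol above the reactant at its lowest located minimum, in electronic energy at M06-2X/6-31G(d)//B3LYP-D3(BJ)/def2-SVP in the gas phase. Its partner is a -21.9 kcal/mol reaction energy between the reactant and the product, each at its lowest located minimum, in electronic energy at M06-2X/6-31G(d)//B3LYP-D3(BJ)/def2-SVP in the gas phase. Set against B3LYP-D3(BJ)/def2-SVP, M06-2X/6-31G(d)//B3LYP-D3(BJ)/def2-SVP raises the barrier, counted from the reactant at its lowest located minimum, by 2.1 kcal/mol; both barriers are in electronic energy in the gas phase.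

The remaining one gives a barrier that comes to 11.9 kcal/mol above the reactant at its lowest located minimum, in electronic energy at PBE0-D3(BJ)/def2-SVP//B3LYP-D3(BJ)/def2-SVP in the gas phase. With it goes a -18.4 kcal/mol reaction energy between the reactant and the product, each at its lowest located minimum, in electronic energy at PBE0-D3(BJ)/def2-SVP//B3LYP-D3(BJ)/def2-SVP in the gas phase. Set against B3LYP-D3(BJ)/def2-SVP, PBE0-D3(BJ)/def2-SVP//B3LYP-D3(BJ)/def2-SVP lowers the barrier, counted from the reactant at its lowest located minimum, by 1.6 kcal/mol; both barriers are in electronic energy in the gas phase.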